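`C[C@@H:6]1[CH2:5][O:9][C:7]1=O>>C[CH:6]=[C:7]=O.[CH2:5]=[O:9]`

`O=[C:7]1[O:9][CH2:5][C@H:6]1c1ccccn1>>O=[C:7]=[CH:6]c1ccccn1.[O:9]=[CH2:5]`

The two reactions shown share their class: either one, taken from left to right as drawn, is a [2+2] cycloreversion of a beta-lactone to a ketene and a carbonyl compound.

A single group separates the two reactions: the methyl member has a methyl group on C6 where the 2-pyridyl member has a 2-pyridyl group, bonded through the pyridine carbon adjacent to the ring nitrogen. In each member the left-hand side is one molecule, a beta-lactone whose four-membered ring consists of C5, C6, C7 and O9, with C7 also bearing a carbonyl oxygen outside the ring. The right-hand side is two molecules: a ketene that holds C6 and C7, and formaldehyde, made up of C5 and O9 with the two hydrogens on C5. Two bonds of the ring are gone on the right-hand side, C6-C5 and O9-C7. The right-hand side has two double bonds that the left-hand side lacks: C6-C7 rises to a double bond, and C5-O9 rises to a double bond. The varied group stands on C6 on each side, directly on an atom whose bonds change. On the left-hand side C6 is a ring carbon of the beta-lactone; on the right-hand side C6 is the terminal carbon of the ketene, double-bonded to C7. Formaldehyde carries no part of the varied group.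

Both reaction energies are defined alike: the difference between the separate, relaxed molecules of the two sides, with the left-hand side subtracted; the reaction energies compared are electronic ones, for the gas phase; lower means more negative or less positive, and a lower member is named only where the two differ by more than 1.0 kcal/mol; the four numbers rest on the structures optimised at B3LYP-D3(BJ)/def2-SVP. The methyl member has a reaction energy of 37.7 kcal/mol at B3LYP-D3(BJ)/def2-SVP, the 2-pyridyl member one of 32.2 kcal/mol: the 2-pyridyl member is lower in reaction energy by 5.5 kcal/mol. Taken at B3LYP-D3(BJ)/def2-TZVP, the reaction energy is 32.4 kcal/mol in the methyl member's case and 26.9 kcal/mol in the 2-pyridyl member's: a difference of 5.5 kcal/mol, and the 2-pyridyl member lies lower. The 2-pyridyl member's reaction energy less the methyl member's equals the energy of an exchange on paper, in which the 2-pyridyl member's reaction runs forwards and the methyl member's backwards. On going from B3LYP-D3(BJ)/def2-SVP to B3LYP-D3(BJ)/def2-TZVP the reaction energy of the methyl member shifts by -5.3 kcal/mol, the one of the 2-pyridyl member by -5.3 kcal/mol: the difference stays at -5.5 kcal/mol, the same to the tenth. In this class, where 170 pairs of 138 reactions are counted, a pair's difference changes by a median of 0.3 kcal/mol, against 5.8 kcal/mol for a reaction energy alone, both as sizes; in eight pairs out of ten the change is 0.8 kcal/mol or less; ranking is possible at B3LYP-D3(BJ)/def2-SVP for 136 pairs: at B3LYP-D3(BJ)/def2-TZVP the ranking comes out the same in 131, opposite in none, too close to call in 5; this pair was itself counted. For a pair of the class that was not counted, the difference at B3LYP-D3(BJ)/def2-TZVP can be put equal to the one at B3LYP-D3(BJ)/def2-SVP, a rule that is off by 0.8 kcal/mol or less eight times out of ten; the ranking is kept in 131 of 136 ranked pairs; one reaction energy alone shifts by 5.8 kcal/mol in the median, at least double the 0.3 kcal/mol of a difference; whether either level is right in itself, these counts do not say. The rule holds exactly here: the difference is the same to the tenth at both settings; the 2-pyridyl member stays the lower member, at B3LYP-D3(BJ)/def2-SVP and at B3LYP-D3(BJ)/def2-TZVP.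

How often such an estimate holds was counted on some computed cases of the class; for further cases it may hold less often.

On the same geometries the more reliable ωB97M-V/def2-TZVP gives reaction energies of +38.5 kcal/mol for the methyl member and +33.9 kcal/mol for the 2-pyridyl member.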